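`Fc1c(F)c(F)c([N:3]=[N+:1]=[N-:5])c(F)c1F.C[C:9]([N+](=O)[O-])=[CH2:8]>>C[C@@:9]1([N+](=O)[O-])[N:5]=[N:1][N:3](c2c(F)c(F)c(F)c(F)c2F)[CH2:8]1`

`C[N:3]=[N+:1]=[N-:5].C[C:9]([N+](=O)[O-])=[CH2:8]>>C[N:3]1[N:1]=[N:5][C@:9](C)([N+](=O)[O-])[CH2:8]1`

The pair shown is made of two reactions of a single class: from left to right as drawn, a 1,3-dipolar cycloaddition of an azide to an alkene each time.

Both the pentafluorophenyl member and the methyl member start from the same alkene on the left-hand side: a methylene end, C8, doubly bonded to C9, and C9 carries a methyl group and a nitro group. Beside that alkene stands an azide, a straight chain of three nitrogens with N1 in the middle, N3 at the substituted end and N5 at the bare end. N1 carries a formal plus charge and N5 a formal minus charge. On the right-hand side of each member there is one neutral molecule, built around a five-membered ring that runs N3, N1, N5, C9, C8. The right-hand side has two bonds that the left-hand side lacks: N3-C8 forms and N5-C9 forms. C8-C9 drops to a single bond, and N3-N1 drops to a single bond. The formal charges on N1 and N5 are gone. One group separates the two members, and it is the group on N3. In the pentafluorophenyl member, N3 bears a six-carbon ring through one of its carbons, with a fluorine on each of the other five ring carbons. In the methyl member, N3 bears a methyl group. On the left, that group sits directly on the azide end atom that takes up the new bond to C8. On the right, it sits directly on the ring atom N3, which is bonded to C8 and N1.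

Which member has the lower, that is the more negative, reaction energy is said only for differences above 1.0 kcal/mol; the same structures, those optimised at B3LYP-D3(BJ)/def2-SVP, are used at both levels; both reaction energies are defined alike: the difference between the separate, relaxed molecules of the two sides, with the left-hand side subtracted; the reaction energies compared are electronic ones, for the gas phase.

At B3LYP-D3(BJ)/def2-SVP, -25.2 kcal/mol is computed as the reaction energy of the pentafluorophenyl member, -28.2 kcal/mol as that of the methyl member; the two differ by 3.0 kcal/mol, with the methyl member the lower.

The pentafluorophenyl member's reaction energy at ωB97M-V/def2-TZVP amounts to -28.5 kcal/mol, the methyl member's to -30.8 kcal/mol, so that the methyl member lies 2.3 kcal/mol lower.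

Run the methyl member's reaction forwards and the pentafluorophenyl member's backwards, on paper: the energy of that exchange is the methyl member's reaction energy less the pentafluorophenyl member's.

The shifts from B3LYP-D3(BJ)/def2-SVP to ωB97M-V/def2-TZVP are -3.3 kcal/mol (the pentafluorophenyl member) and -2.6 kcal/mol (the methyl member); with its sign, the difference is -3.0 kcal/mol before and -2.3 kcal/mol after the change, 0.7 kcal/mol apart.

From 505 reactions of this class 490 pairs were formed and counted: 0.4 kcal/mol is the median size of a difference's change, 2.9 kcal/mol that of a reaction energy's shift; in eight pairs out of ten the change is 0.9 kcal/mol or less; 350 pairs can be ranked at B3LYP-D3(BJ)/def2-SVP, and at ωB97M-V/def2-TZVP the ranking is unchanged in 297, reversed in 3 and lost, as too close, in 50; that count includes this pair.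

If a further pair from the class is to be judged, the difference at ωB97M-V/def2-TZVP can be put equal to the one at B3LYP-D3(BJ)/def2-SVP, a rule that is off by 0.9 kcal/mol or less eight times out of ten; in 297 of the 350 ranked pairs the lower member stays the same; one reaction energy alone shifts by 2.9 kcal/mol in the median, at least double the 0.4 kcal/mol of a difference; the counts compare one setting with the other and give no verdict on either level.

In this pair the difference changes by 0.7 kcal/mol, within the rule's 0.9 kcal/mol; and the methyl member keeps the lower reaction energy from B3LYP-D3(BJ)/def2-SVP to ωB97M-V/def2-TZVP.

How often such an estimate holds was counted on some computed cases of the class; for further cases it may hold less often.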